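As drawn, `N#C[C@H:1]1C[C@H]2C[N:8]21` carries a cyano group on C1, and C1 also bears the hydrogen H1. C1 is bonded directly to N8, the nitrogen shared by the four-membered ring and the three-membered ring fused to it. N8 has three bonds to carbon and bears no hydrogen. In the product, `N#C[C-:1]1C[C@H]2C[NH+:8]21`, the former H1 stands on N8, which now has a formal positive charge, and C1 has a formal negative charge next to the cyano group. Two bonds are involved: C1-H1 breaks and N8-H1 forms. C1 and N8 are neighbours, so the reacting atoms C1, H1 and N8 make up a ring of three atoms at the transition state.

What would one expect from these structures alone? The forecaster reasoned that a hydrogen passing between two directly bonded atoms could not be shared well by both. It expected the shift to be costly on that ground. The forecaster argued that the cyano group would stabilize the negative charge growing on C1, and that N8 should be a reasonable acceptor for a proton. The forecaster assumed that the separated charges would find no support from a surrounding medium, so that the product should lie high above the reactant. From this the forecaster inferred that the transition state would be late, and it expected the barrier to exceed the reaction energy only slightly. The forecaster thought that C1-H1 would have to stretch considerably on the way to such a geometry, so that C1-H1 should change before N8-H1. The forecaster pictured the hydrogen sliding across in a single continuous motion, and it expected a path in one stage.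

Two conventions are needed for the walk along the path. On the energies, what follows is electronic energy at B3LYP-D3(BJ)/def2-SVP in the gas phase wherever nothing else is named, with each barrier counted from the minimum at the reactant end of the path. On the bonds, by bond order is meant the Wiberg bond order in the IAO basis.

The thing to look at on the reactant side is where H1 stands between its two partners. The calculation gives a point there: at 20% of the stretch of the path in which the bonds change the electronic energy at B3LYP-D3(BJ)/def2-SVP in the gas phase is 49.0 kcal/mol above the minimum at the reactant end of the path, with N8-H1 at 1.42 Å (bond order 0.12), C1-H1 at 1.19 Å (0.76).

Next comes the position of the saddle point itself. According to the calculation, the transition state lies at 63% of the stretch of the path in which the bonds change. On that question, the blind forecast that the transition state would be late holds: judged by how far the bond changes have come, the transition state is late.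

How high is the top? The calculation gives a 73.9 kcal/mol barrier in electronic energy above the minimum at the reactant end of the path at B3LYP-D3(BJ)/def2-SVP in the gas phase. A single-point energy on the same geometry gives a 77.8 kcal/mol barrier in electronic energy above the minimum at the reactant end of the path at ωB97M-V/def2-TZVP//B3LYP-D3(BJ)/def2-SVP in the gas phase. As for the height, the blind forecast of 55.0 kcal/mol for the barrier in electronic energy above the minimum at the reactant end of the path at B3LYP-D3(BJ)/def2-SVP in the gas phase came out 18.9 kcal/mol too low.

Beyond the saddle point the question is where H1 ends up, and at what energy. Close to the product end of the stretch, the calculation shows that at 99% of the stretch of the path in which the bonds change the electronic energy at B3LYP-D3(BJ)/def2-SVP in the gas phase is 61.8 kcal/mol above the minimum at the reactant end of the path, with N8-H1 at 1.04 Å (bond order 0.81), C1-H1 at 1.81 Å (0.04). At this level, then, the barrier exceeds the reaction energy by more than the slight margin that the forecaster expected.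

The sequence of the two bond changes can be followed through their midpoints. In the calculation, C1-H1 is half changed at 48% of the stretch of the path in which the bonds change, and N8-H1 is half changed at 53% of that stretch. On the sequence, the blind forecast that C1-H1 would change before N8-H1 along the path stays open: the calculation does not settle it.

There remains the form of the path as a whole: the forecast that the path would run in one stage holds: the path has a single stage.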